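What becomes of the ring in this molecule, and which bonds are new on the product side?

Start from the drawing, `CCc1cccc[c:6]1-[c:8]1[n:5][o:1][c:7](=O)[o:9]1>>CCc1cccc[c:6]1[N:5]=[C:8]=[O:9].O=[C:7]=[O:1]`: the ethyl group stands on the benzene carbon next to C6, and C6 carries C8 of a second ring.

As drawn, from left to right, this step is a loss of carbon dioxide from a dioxazolone to an isocyanate (the Lossen type).

That second ring runs from C8 through N5, O1, C7 and O9 back to C8, and C7 also carries a carbonyl oxygen. The right side holds two separate molecules. The larger one is `CCc1cccc[c:6]1[N:5]=[C:8]=[O:9]`, in which C6 carries N5 and the open chain N5, C8, O9 has replaced the ring. The other is `O=[C:7]=[O:1]`, carbon dioxide, made of C7, O1 and the former carbonyl oxygen.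

One bond is new: C6-N5 forms. Three bonds are gone: C6-C8 breaks, N5-O1 breaks and C7-O9 breaks. The aryl carbon C6 has thus changed its partner from C8 to N5, which was the neighbour of C8 in the ring. C8-O9 rises to a double bond in the isocyanate, and O1-C7 rises to a double bond in carbon dioxide.

A reaction energy here is the product side's energy less the reactant side's, taken between the separate, relaxed molecules of the two sides; throughout this class one molecule becomes two; the level is B3LYP-D3(BJ)/def2-SVP in the gas phase, for geometries and harmonic frequencies too. In electronic energy the reaction energy is -42.1 kcal/mol, with zero-point energy -45.0 kcal/mol: this step's correction comes to -2.9 kcal/mol. Zero-point energy is what vibrations hold even at absolute zero; two molecules made from one have fewer vibrations together than the one had. Over all 8,144 computed steps in which one molecule becomes two, whatever their class, none larger than 24 non-hydrogen atoms, the corrections centre on a median of -3.8 kcal/mol, with four in five between -5.0 kcal/mol and -2.4 kcal/mol; for a step whose class is not counted, that gives: electronic reaction energy less 3.8 kcal/mol, margin 1.4 kcal/mol. Set apart as this class, 256 counted steps show a median correction of -2.6 kcal/mol, with -2.8 kcal/mol to -2.5 kcal/mol for four in five; this step lies under that range. With the class known, take 2.6 kcal/mol off a further step's electronic reaction energy to get the one with zero-point energy, with a margin of 0.2 kcal/mol, as far as that range reaches from the median; both margins are on the correction between the two kinds of energy, neither on the level's own error. For this step the count of molecules alone leads to -45.9 kcal/mol, the calculation to -45.0 kcal/mol: a gap of 0.9 kcal/mol, inside the count's margin of 1.4 kcal/mol. The class's rule yields -42.1 kcal/mol less 2.6 kcal/mol, that is -44.7 kcal/mol, and leaves 0.3 kcal/mol to the computed -45.0 kcal/mol: outside the class's margin of 0.2 kcal/mol; on this step the class's rule is the closer of the two.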